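`CC(C)(C)/[CH:1]=[CH:9]\[CH2:5][N:7]=[N+:2]=[N-:3]>>CC(C)(C)[C@H:1]([CH:9]=[CH2:5])[N:3]=[N+:2]=[N-:7]`

`Fc1cccc(/[CH:1]=[CH:9]\[CH2:5][N:7]=[N+:2]=[N-:3])c1>>Fc1cccc([C@@H:1]([N:3]=[N+:2]=[N-:7])[CH:9]=[CH2:5])c1`

Each of the two reactions drawn here, read from left to right, is a [3,3]-sigmatropic shift of an allylic azide (Winstein rearrangement).

The two structures differ in a single group, the one on C1: the tert-butyl member carries a tert-butyl group there, and the 3-fluorophenyl member carries a benzene ring with fluorine on the ring carbon meta to the attachment point. Each reactant is an allylic azide. C1 is joined by a double bond to C9, C9 is joined by a single bond to the methylene carbon C5, and C5 bears the azide group through N7, whose chain runs through the central atom N2 to the terminal atom N3. In both reactions the bond N3-C1 forms and the bond N7-C5 breaks, while C5-C9 rises to a double bond and C9-C1 drops to a single bond. The changed group therefore sits directly on C1, an atom that gains a bond. Each product is again an allylic azide and an isomer of its reactant. The azide group is attached through N3 to C1, N7 is now its terminal atom, and C9 and C5 form a terminal vinyl group on C1. C1 is a stereocentre in each product as drawn, bearing hydrogen, N3, C9 and the varied group.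

One set of geometries, from B3LYP-D3(BJ)/def2-SVP, serves both kinds of energy, and the harmonic frequencies come from there too; either member's barrier starts from the reactant at its lowest located minimum; all barriers here come from one level, B3LYP-D3(BJ)/def2-SVP, in the gas phase; a gap is called only where it is larger than 1.0 kcal/mol; 298.15 K and 1 atm, ideal gas, are the conditions of the free energies.

The tert-butyl member's barrier stands at 24.3 kcal/mol and the 3-fluorophenyl member's at 26.6 kcal/mol in electronic energy; the tert-butyl member's is the lower by 2.3 kcal/mol.

In free energy, the tert-butyl member has a barrier of 24.2 kcal/mol and the 3-fluorophenyl member one of 26.3 kcal/mol: the two lie 2.1 kcal/mol apart, and the tert-butyl member has the lower barrier.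

Going from electronic energy to free energy, the barrier of the tert-butyl member moves by -0.1 kcal/mol, that of the 3-fluorophenyl member by -0.3 kcal/mol; the gap, the 3-fluorophenyl member's barrier less the tert-butyl member's, goes from +2.3 kcal/mol to +2.1 kcal/mol: a move of 0.2 kcal/mol.

Among 106 counted pairs that 82 reactions of the class form, barriers move by 0.1 kcal/mol in the median, gaps by 0.3 kcal/mol, each taken without its sign; in eight of ten pairs the gap moves by 0.6 kcal/mol at most; 92 of the pairs have a gap that is called in electronic energy: in free energy the order is kept in 87 of these, turned round in none and too close to call in 5; this pair is among those counted.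

Turning to a further pair of the class, the gap in electronic energy carries over to free energy as it is, within 0.6 kcal/mol in eight cases of ten; a barrier's own median move, 0.1 kcal/mol, does not exceed a gap's 0.3 kcal/mol; the 0.6 kcal/mol comes from the spread of the gaps' moves and says nothing of the error of the harmonic treatment.

Here the gap moves by 0.2 kcal/mol, which is within the allowance of 0.6 kcal/mol; and the order stands: the lower barrier is the tert-butyl member's in electronic energy and in free energy.

How often such an estimate holds was counted on some computed cases of the class; for further cases it may hold less often.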